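On the left of `COC(OC)S(=O)(=O)[N:4]=[S@:2](C)[CH2:3][CH3:8]>>[CH2:8]=[CH2:3].COC(OC)S(=O)(=O)[NH:4][S:2]C`, S2 of the sulfilimine carries an ethyl group through C3, alongside a methyl group, and N4 carries a sulfonyl group whose sulfur bears a dimethoxymethyl group.

As drawn, from left to right, this step is a syn elimination of a sulfilimine over five centres, the nitrogen taking the beta hydrogen, giving an alkene and a sulfenamide.

The left side is a single molecule, drawn with no formal charge on any atom. S2 is its stereocentre. C3 is the methylene carbon of the ethyl group, and C8 is the methyl carbon at its end, with H8 among its three hydrogens. N4 bears no hydrogen on this side. The right side holds two molecules. One is ethene, built from C3 and C8 alone, with two hydrogens on each carbon and no other substituent. The other is the sulfenamide, in which N4 bears the former H8. One bond is new on the product side: H8-N4. Two bonds are gone: H8-C8 and C3-S2. C8-C3 rises to a double bond. The bond between sulfur and nitrogen, drawn double in the sulfilimine, is drawn single in the sulfenamide. S2 carries a stereo mark on the left and none on the right.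

A single level serves throughout, B3LYP-D3(BJ)/def2-SVP in the gas phase, for geometries and harmonic frequencies too; the class is one in which one molecule becomes two; both reaction energies are differences between the separate, relaxed molecules of the two sides, product side less reactant side; 298.15 K, every species an ideal gas at 1 atm. This step's reaction energy is 4.6 kcal/mol in electronic energy and -9.0 kcal/mol in free energy: a correction of -13.6 kcal/mol. -11.5 kcal/mol is the entropy term by itself: splitting one molecule into two trades vibration for translation and rotation; the remaining -2.1 kcal/mol of the correction comes from zero-point energy and thermal enthalpy. Over all 8,144 computed steps in which one molecule becomes two, whatever their class, none larger than 24 non-hydrogen atoms, the corrections centre on a median of -15.1 kcal/mol, with four in five between -17.1 kcal/mol and -13.3 kcal/mol; without a class to go by, the estimate is the electronic reaction energy less 15.1 kcal/mol, give or take 2.0 kcal/mol. That margin comes from the steps counted, most of which lose a small molecule, and does not hold for every class: many steps that split a molecule take off about 18 kcal/mol. For the 39 steps counted in this class alone the correction has a median of -14.2 kcal/mol and spans -15.4 kcal/mol to -13.5 kcal/mol in four cases of five; the step told here stands inside that range. To estimate the reaction energy in free energy of a further step of this class, take 14.2 kcal/mol off its electronic reaction energy and allow 1.2 kcal/mol, that range's farthest reach from its median; it is the correction's spread that the margin measures: how accurate the reaction energy is at this level is another matter. Here the rule by the count of molecules yields -10.5 kcal/mol and the calculation -9.0 kcal/mol: a gap of 1.5 kcal/mol, inside that rule's margin of 2.0 kcal/mol. Worked with the class's median, 4.6 kcal/mol less 14.2 kcal/mol comes to -9.6 kcal/mol, 0.6 kcal/mol from the computed -9.0 kcal/mol, inside the class's margin of 1.2 kcal/mol; the nearer estimate is the class's.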